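`NC(=[NH2+])[N:5]1[CH-:7][C@H:3]1O`

A: Start with the bonds. C3-N5 breaks. C3-C7 rises to a double bond, and the bond from N5 to the amidinium carbon rises to a double bond as well, while that carbon's double bond to the iminium nitrogen drops to a single bond. The whole step is `NC(=[NH2+])[N:5]1[CH-:7][C@H:3]1O>>NC(N)=[N:5]/[CH:7]=[CH:3]\O`.

B: Read me the starting structure.

A: In `NC(=[NH2+])[N:5]1[CH-:7][C@H:3]1O` the atoms N5, C7 and C3 make a small ring. N5 carries the amidinium group, C7 bears the formal negative charge, and C3 holds the hydroxyl group.

B: And the other end?

A: `NC(N)=[N:5]/[CH:7]=[CH:3]\O` is an open chain. N5 is doubly bonded to the guanidine carbon, C7 and C3 share a double bond, and the formal charges are gone.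

B: At the saddle point, which atoms take part?

A: The reacting atoms there form a ring of three atoms: C3, N5 and C7. The saddle point and the minima on both sides were optimised at B3LYP-D3(BJ)/def2-SVP; the other levels are single points on those geometries.

B: Then two things are open. How high is the barrier, and how much does the number move when the level changes? Give me the convention before any energy.

A: Here it is: what follows is electronic energy at B3LYP-D3(BJ)/def2-SVP in the gas phase wherever nothing else is named, with each barrier counted from the minimum at the reactant end of the path.

B: Now the climb out of the ring.

A: The opening of the ring has a 9.5 kcal/mol barrier in electronic energy above the minimum at the reactant end of the path at B3LYP-D3(BJ)/def2-SVP in the gas phase.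

B: What do the single points give for the same saddle point?

A: Taking them one after another, the calculation finds a 12.0 kcal/mol barrier in electronic energy above the minimum at the reactant end of the path at M06-2X/def2-TZVP//B3LYP-D3(BJ)/def2-SVP in the gas phase.

B: And the third level?

A: There the step shows an 11.3 kcal/mol barrier in electronic energy above the minimum at the reactant end of the path at ωB97M-V/def2-TZVP//B3LYP-D3(BJ)/def2-SVP in the gas phase.

B: What about the energy between the two ends?

A: At the geometry's own level the step comes with a reaction energy of -65.9 kcal/mol in electronic energy between the minima at the two ends of the path at B3LYP-D3(BJ)/def2-SVP in the gas phase. The second level yields a reaction energy of -62.9 kcal/mol in electronic energy between the minima at the two ends of the path at M06-2X/def2-TZVP//B3LYP-D3(BJ)/def2-SVP in the gas phase, and the third has a reaction energy of -62.6 kcal/mol in electronic energy between the minima at the two ends of the path at ωB97M-V/def2-TZVP//B3LYP-D3(BJ)/def2-SVP in the gas phase.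

B: Now set the barriers against the geometry's own level, in the same order.

A: Going from B3LYP-D3(BJ)/def2-SVP to M06-2X/def2-TZVP//B3LYP-D3(BJ)/def2-SVP, in electronic energy in the gas phase, raises the barrier, counted from the minimum at the reactant end of the path, by 2.5 kcal/mol.

B: And the other one?

A: Going from B3LYP-D3(BJ)/def2-SVP to ωB97M-V/def2-TZVP//B3LYP-D3(BJ)/def2-SVP, in electronic energy in the gas phase, raises the barrier, counted from the minimum at the reactant end of the path, by 1.8 kcal/mol.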